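`Clc1cccc([C:4]#[N+:5][O-:7])c1.C[C:3]1=[CH:8]C1`

Two bonds have to be made in this step: C4-C3 forms and O7-C8 forms. C4 is the carbon end and O7 the oxygen end of the three-atom unit C4, N5, O7 that hangs on the chlorophenyl ring of `Clc1cccc([C:4]#[N+:5][O-:7])c1`. C3 and C8 are the two doubly bonded carbons in the three-membered ring of `C[C:3]1=[CH:8]C1`; C3 bears the methyl group and C8 bears a hydrogen. As the drawings show, C4-N5 drops to a double bond and C3-C8 drops to a single bond, while the formal charges on N5 and O7 are gone in the product `C[C@@:3]12C[C@@H:8]1[O:7][N:5]=[C:4]2c1cccc(Cl)c1`. The product keeps the three-membered carbon ring and has a new five-membered ring joined to it along the carbon-carbon bond that they share. At the saddle point the reacting atoms form a ring of five atoms: C4, N5, O7, C8 and C3.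

The saddle point and the minima on both sides were optimised at B3LYP-D3(BJ)/def2-SVP in the gas phase, and every other level was applied as a single point to those structures. How high is the barrier at the level that found the structures? What do the other levels give for the same saddle point, and how wide is the distance of each from the level of the geometry?

A convention comes before any energy: energies are given in electronic energy at B3LYP-D3(BJ)/def2-SVP in the gas phase, unless something else is named, and a barrier is counted from the separated molecules. For the approach of the two molecules the calculation finds a barrier of 7.7 kcal/mol in electronic energy above the separated molecules at B3LYP-D3(BJ)/def2-SVP in the gas phase. The single point with the second level yields a barrier of 11.3 kcal/mol in electronic energy above the separated molecules at M06-2X/6-31G(d)//B3LYP-D3(BJ)/def2-SVP in the gas phase. The third level comes out with a barrier of 8.2 kcal/mol in electronic energy above the separated molecules at PBE0-D3(BJ)/def2-SVP//B3LYP-D3(BJ)/def2-SVP in the gas phase. The fourth level has a barrier of 13.7 kcal/mol in electronic energy above the separated molecules at ωB97X-D/def2-TZVP//B3LYP-D3(BJ)/def2-SVP in the gas phase.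

The reaction energies are taken in the same order of levels. The level of the geometry gives a reaction energy of -66.0 kcal/mol in electronic energy between the separate, relaxed molecules of the two sides at B3LYP-D3(BJ)/def2-SVP in the gas phase. Next stands a reaction energy of -74.9 kcal/mol in electronic energy between the separate, relaxed molecules of the two sides at M06-2X/6-31G(d)//B3LYP-D3(BJ)/def2-SVP in the gas phase. Then comes a reaction energy of -72.9 kcal/mol in electronic energy between the separate, relaxed molecules of the two sides at PBE0-D3(BJ)/def2-SVP//B3LYP-D3(BJ)/def2-SVP in the gas phase. The series closes with a reaction energy of -68.6 kcal/mol in electronic energy between the separate, relaxed molecules of the two sides at ωB97X-D/def2-TZVP//B3LYP-D3(BJ)/def2-SVP in the gas phase.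

What remains is the distance of each barrier from that of the geometry's own level. Set against B3LYP-D3(BJ)/def2-SVP, M06-2X/6-31G(d)//B3LYP-D3(BJ)/def2-SVP raises the barrier, counted from the separated molecules, by 3.6 kcal/mol, both in electronic energy in the gas phase. Set against B3LYP-D3(BJ)/def2-SVP, PBE0-D3(BJ)/def2-SVP//B3LYP-D3(BJ)/def2-SVP moves the barrier, counted from the separated molecules, by 0.5 kcal/mol, which counts as about the same, both in electronic energy in the gas phase. Set against B3LYP-D3(BJ)/def2-SVP, ωB97X-D/def2-TZVP//B3LYP-D3(BJ)/def2-SVP raises the barrier, counted from the separated molecules, by 6.0 kcal/mol, both in electronic energy in the gas phase.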